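Question: when `[CH2:2]=[CH:10]OC(=O)OC` adds across the ring of `C[c:6]1[n:4][cH:3][cH:1][n:8][n:11]1`, how high is the barrier at each of six levels of theory, and how far do these barriers differ from one another?

The methyl group sits on C6, the ring carbon between N4 and N11 in the six-membered ring of the triazine. Across the ring stands C1, which carries a hydrogen and is bonded to N8 and C3, and C3 is bonded to N4. In the other molecule, C10 carries a hydrogen and the oxygen of the methyl carbonate group, while C2 is the methylene end. Two bonds form, C6-C2 and C1-C10, and a bridge of two carbons closes across the ring. C2-C10 drops to a single bond, N11-N8 rises to a double bond and N4-C3 rises to a double bond. In the product the methyl group is still on C6 and the carbonate group is still on C10.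

The saddle point of this step and the minima on both sides were optimised at B3LYP-D3(BJ)/def2-SVP; every other level named below is a single point on those geometries. How high is the barrier at each level? What reaction energy belongs to each? By how much does each barrier differ from the one at the geometry's own level?

Barriers are counted from the separated molecules; unless something else is named they are given in electronic energy, in the gas phase, at B3LYP-D3(BJ)/def2-SVP. The geometry's own level gives the step a 17.5 kcal/mol barrier in electronic energy above the separated molecules at B3LYP-D3(BJ)/def2-SVP in the gas phase. A change of basis set alone leads to a 21.6 kcal/mol barrier in electronic energy above the separated molecules at B3LYP-D3(BJ)/def2-TZVP//B3LYP-D3(BJ)/def2-SVP in the gas phase. A second functional on the original basis set brings a 13.8 kcal/mol barrier in electronic energy above the separated molecules at PBE0-D3(BJ)/def2-SVP//B3LYP-D3(BJ)/def2-SVP in the gas phase. A third functional comes with a 20.8 kcal/mol barrier in electronic energy above the separated molecules at M06-2X/def2-TZVP//B3LYP-D3(BJ)/def2-SVP in the gas phase. The last functional appears with two basis sets, and the first of these gives a 20.0 kcal/mol barrier in electronic energy above the separated molecules at ωB97X-D/def2-SVP//B3LYP-D3(BJ)/def2-SVP in the gas phase. With the other one the step shows a 21.4 kcal/mol barrier in electronic energy above the separated molecules at ωB97X-D/6-311+G(d,p)//B3LYP-D3(BJ)/def2-SVP in the gas phase.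

Now the reaction energies, in the same order of levels. The calculation starts from a reaction energy of -14.3 kcal/mol in electronic energy between the separate, relaxed molecules of the two sides at B3LYP-D3(BJ)/def2-SVP in the gas phase. Next comes a reaction energy of -9.1 kcal/mol in electronic energy between the separate, relaxed molecules of the two sides at B3LYP-D3(BJ)/def2-TZVP//B3LYP-D3(BJ)/def2-SVP in the gas phase, and then a reaction energy of -23.1 kcal/mol in electronic energy between the separate, relaxed molecules of the two sides at PBE0-D3(BJ)/def2-SVP//B3LYP-D3(BJ)/def2-SVP in the gas phase. The third functional gives a reaction energy of -15.6 kcal/mol in electronic energy between the separate, relaxed molecules of the two sides at M06-2X/def2-TZVP//B3LYP-D3(BJ)/def2-SVP in the gas phase. The last functional has a reaction energy of -19.5 kcal/mol in electronic energy between the separate, relaxed molecules of the two sides at ωB97X-D/def2-SVP//B3LYP-D3(BJ)/def2-SVP in the gas phase, and with its other basis set a reaction energy of -17.9 kcal/mol in electronic energy between the separate, relaxed molecules of the two sides at ωB97X-D/6-311+G(d,p)//B3LYP-D3(BJ)/def2-SVP in the gas phase.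

What remains is the shift of each barrier against the geometry's own level. For the change of basis set alone, in electronic energy in the gas phase, the change from B3LYP-D3(BJ)/def2-SVP to B3LYP-D3(BJ)/def2-TZVP//B3LYP-D3(BJ)/def2-SVP raises the barrier, counted from the separated molecules, by 4.1 kcal/mol. For the second functional, in electronic energy in the gas phase, the change from B3LYP-D3(BJ)/def2-SVP to PBE0-D3(BJ)/def2-SVP//B3LYP-D3(BJ)/def2-SVP lowers the barrier, counted from the separated molecules, by 3.7 kcal/mol. For the third, in electronic energy in the gas phase, the change from B3LYP-D3(BJ)/def2-SVP to M06-2X/def2-TZVP//B3LYP-D3(BJ)/def2-SVP raises the barrier, counted from the separated molecules, by 3.3 kcal/mol. For the last functional, in electronic energy in the gas phase, the change from B3LYP-D3(BJ)/def2-SVP to ωB97X-D/def2-SVP//B3LYP-D3(BJ)/def2-SVP raises the barrier, counted from the separated molecules, by 2.5 kcal/mol. With its other basis set, in electronic energy in the gas phase, the change from B3LYP-D3(BJ)/def2-SVP to ωB97X-D/6-311+G(d,p)//B3LYP-D3(BJ)/def2-SVP raises the barrier, counted from the separated molecules, by 3.9 kcal/mol.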